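`C[C:5]#[N+:8][CH2-:7].CC(C)(C)[C:1]#[CH:2]>>CC(C)(C)[C:1]1=[CH:2][CH2:7][N:8]=[C:5]1C`

`C[C:5]#[N+:8][CH2-:7].c1cncc([C:1]#[CH:2])c1>>C[C:5]1=[N:8][CH2:7][CH:2]=[C:1]1c1cccnc1`

Each of the two reactions drawn here, read from left to right, is a 1,3-dipolar cycloaddition of a nitrile ylide to an alkyne.

Both reactions use the same nitrile ylide, whose reacting atoms are a methylene end, C7, with the formal negative charge; N8, with the formal positive charge; and C5, which is triple-bonded to N8 and bears a methyl group. Each partner is a terminal alkyne, with C2 as the end carbon, bearing one hydrogen, and C1 as the inner carbon. Two bonds form in each reaction: C5-C1 joins the methyl-bearing carbon of the ylide to the inner alkyne carbon, and C7-C2 joins the methylene end to the terminal alkyne carbon. No bond breaks as drawn. C1-C2 drops to a double bond, and the carbon-nitrogen triple bond of the ylide is drawn as a double bond in the product, where neither formal charge remains. One group differs, and it stands directly on C1, an atom that gains a bond. In the tert-butyl member, C1 carries the tert-butyl group through its quaternary carbon. In the 3-pyridyl member, C1 carries the 3-pyridyl group through a ring carbon separated from the pyridine nitrogen by one ring carbon. Each product is a five-membered ring holding one nitrogen and two double bonds. C7 stands in it as a ring methylene between N8 and C2.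

For either member a barrier is the height above the separated molecules; the level and the medium stay the same throughout: B3LYP-D3(BJ)/def2-SVP, in the gas phase; both kinds of energy are computed on one set of geometries, optimised at B3LYP-D3(BJ)/def2-SVP, with the harmonic frequencies from there; no lower barrier is named where the two lie within 1.0 kcal/mol; a free energy here means 298.15 K and an ideal gas at 1 atm for every molecule; at the saddle point the two molecules move as one: of two molecules' translation and rotation only one molecule's is left, and the free energy counts that loss where the electronic energy does not.

In electronic energy one finds a barrier of 6.3 kcal/mol for the tert-butyl member and of 3.5 kcal/mol for the 3-pyridyl member; the gap is 2.8 kcal/mol, and the lower barrier is the 3-pyridyl member's.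

The barriers in free energy are 18.6 kcal/mol for the tert-butyl member and 15.0 kcal/mol for the 3-pyridyl member; the gap is 3.6 kcal/mol, and the lower barrier is the 3-pyridyl member's.

Between electronic energy and free energy the two barriers move by +12.3 kcal/mol (the tert-butyl member) and +11.5 kcal/mol (the 3-pyridyl member); the 3-pyridyl member's barrier less the tert-butyl member's makes a gap of -2.8 kcal/mol before the change and of -3.6 kcal/mol after, a move of 0.8 kcal/mol.

Among 242 counted pairs that 245 reactions of the class form, the sizes of the moves have these medians: 12.3 kcal/mol for a barrier, 0.5 kcal/mol for a gap; for eight of ten gaps the move is 1.0 kcal/mol or less; where the gap is called in electronic energy, in 167 pairs, the order holds in free energy in 147, turns in 1 and is too close to call in 19; the class's count takes in this pair too.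

As for a further pair of this class, take the gap in electronic energy as the estimate of the gap in free energy, usually to within 1.0 kcal/mol; against a gap's 0.5 kcal/mol, a barrier's own median move is 12.3 kcal/mol: twice as much or more; the 1.0 kcal/mol comes from the spread of the gaps' moves and says nothing of the error of the harmonic treatment.

This pair's own move of the gap, 0.8 kcal/mol, lies within the 1.0 kcal/mol that covers eight cases of ten; the pair's order holds: the 3-pyridyl member has the lower barrier in electronic energy and in free energy.

How often such an estimate holds was counted on some computed cases of the class; for further cases it may hold less often.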